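Student: If a paper quotes one barrier for this cycloaddition, how far does that number depend on the level at which it was obtained?

Tutor: Let us look at the molecules before any energy. The diene is `CC[c:6]1o[cH:5][cH:1][cH:3]1`, a five-membered ring with one oxygen atom. C6 and C5 are the two carbons next to that oxygen; C6 carries the ethyl group, while C5 carries only a hydrogen. C3 and C1 are the two remaining ring carbons. The other molecule is `N#C/[CH:2]=[CH:7]/Cl`, an alkene whose C2 bears the cyano group and whose C7 bears the chlorine atom, the two groups standing on opposite sides of the double bond as drawn.

Now read the product, `CC[C@:6]12O[C@H:5]([CH:1]=[CH:3]1)[C@@H:2](C#N)[C@@H:7]2Cl`. C6-C7 forms and C5-C2 forms, so the ethyl-bearing carbon ends up joined to the chlorine-bearing carbon, and the unsubstituted carbon next to oxygen is joined to the cyano-bearing one. Within the former diene, C6-C3 drops to a single bond, C1-C5 drops to a single bond, and C3-C1 rises to a double bond. In the alkene, C7-C2 drops to a single bond. The oxygen atom stays attached to C6 and C5 and becomes a bridge in the bicyclic product.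

At the saddle point the reacting atoms form a ring of six atoms, and the approach located is the exo one. Its structure, and those of the minima on both sides, were optimised at B3LYP-D3(BJ)/def2-SVP in the gas phase; every other level named below is a single point on those structures.

That leaves your question in sharper form. How high is the barrier at the level of the optimisation? What does each of the other three levels give for the same structures? And on which side of zero does the reaction energy lie at each of them?

One convention before the energies: unless something else is named, an energy here is an electronic energy at B3LYP-D3(BJ)/def2-SVP in the gas phase, and a barrier is counted from the separated molecules.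

Start with the optimisation's own level. For the climb to the saddle point the calculation finds a barrier in electronic energy above the separated molecules at B3LYP-D3(BJ)/def2-SVP in the gas phase that comes to 15.4 kcal/mol. The product side shows a reaction energy in electronic energy between the separate, relaxed molecules of the two sides at B3LYP-D3(BJ)/def2-SVP in the gas phase that comes to -10.6 kcal/mol.

Next, the level with a related name. Here the result is a barrier in electronic energy above the separated molecules at B3LYP/6-31G(d)//B3LYP-D3(BJ)/def2-SVP in the gas phase that comes to 24.7 kcal/mol. As for the difference, going from B3LYP-D3(BJ)/def2-SVP to B3LYP/6-31G(d)//B3LYP-D3(BJ)/def2-SVP, in electronic energy in the gas phase, raises the barrier, counted from the separated molecules, by 9.3 kcal/mol. Its companion for the whole step is a reaction energy in electronic energy between the separate, relaxed molecules of the two sides at B3LYP/6-31G(d)//B3LYP-D3(BJ)/def2-SVP in the gas phase that comes to -2.5 kcal/mol.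

Then come the two remaining levels, which share the first part of their names. One of them yields a barrier in electronic energy above the separated molecules at ωB97X-D/6-311+G(d,p)//B3LYP-D3(BJ)/def2-SVP in the gas phase that comes to 18.5 kcal/mol. Set against the starting value, going from B3LYP-D3(BJ)/def2-SVP to ωB97X-D/6-311+G(d,p)//B3LYP-D3(BJ)/def2-SVP, in electronic energy in the gas phase, raises the barrier, counted from the separated molecules, by 3.1 kcal/mol. With it goes a reaction energy in electronic energy between the separate, relaxed molecules of the two sides at ωB97X-D/6-311+G(d,p)//B3LYP-D3(BJ)/def2-SVP in the gas phase that comes to -15.5 kcal/mol.

The other returns a barrier in electronic energy above the separated molecules at ωB97X-D/def2-TZVP//B3LYP-D3(BJ)/def2-SVP in the gas phase that comes to 21.4 kcal/mol. The step as a whole has a reaction energy in electronic energy between the separate, relaxed molecules of the two sides at ωB97X-D/def2-TZVP//B3LYP-D3(BJ)/def2-SVP in the gas phase that comes to -12.0 kcal/mol. For the barrier, going from B3LYP-D3(BJ)/def2-SVP to ωB97X-D/def2-TZVP//B3LYP-D3(BJ)/def2-SVP, in electronic energy in the gas phase, raises the barrier, counted from the separated molecules, by 6.0 kcal/mol.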